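Bonds to make, bonds to break: both lists come off the labels in `O=[C:4]=[C:5](c1ncco1)c1ncco1.CO[C:8]#[CH:7]>>CO[C:8]1=[CH:7][C:5](c2ncco2)(c2ncco2)[C:4]1=O`. As drawn, from left to right, this step is a [2+2] cycloaddition of a ketene with an alkyne to a cyclobutenone. New on the product side are C5-C7 and C4-C8, and no bond breaks. C5-C4, a double bond in the ketene, drops to a single bond. C8-C7 is a triple bond in the alkyne and a double bond in the product. Now the molecules, one at a time. The ketene is a short linear-drawn unit of oxygen, C4 and C5, with a double bond at each link. C4 carries nothing beyond its oxygen and C5. C5 carries two identical oxazole rings. Each of these is a five-membered ring of three carbons, one nitrogen and one oxygen, attached through the carbon between nitrogen and oxygen. The partner is methoxyacetylene. C8 bears the methoxy group through its oxygen, and C7 bears one hydrogen and is the terminal carbon. The product is a single molecule containing one four-membered carbocycle, and C4, C5, C7 and C8 are its members. Note the pairing as drawn: the methoxy carbon C8 is bonded to the carbonyl carbon C4, and the hydrogen-bearing C7 is bonded to C5. C4 is a ring ketone carbon. C5 has four single bonds, to C4, to C7 and to the two oxazole rings, and it has no hydrogen. By reaction energy is meant the difference between the separate, relaxed molecules of the two sides; one set of geometries, optimised at B3LYP-D3(BJ)/def2-SVP, serves both levels; the energies are electronic, in the gas phase. This step's reaction energy is -49.1 kcal/mol at B3LYP-D3(BJ)/def2-SVP and -48.9 kcal/mol at ωB97M-V/def2-TZVP; that is a shift of +0.2 kcal/mol. Among the 108 steps counted for this class, the median shift is +2.4 kcal/mol, with eight of ten between +0.3 kcal/mol and +3.7 kcal/mol; this step, one of those counted, lies under that span. For a further step of this class, add 2.4 kcal/mol to its reaction energy at B3LYP-D3(BJ)/def2-SVP to estimate the one at ωB97M-V/def2-TZVP, allowing 2.1 kcal/mol, that span's farthest reach from its median; it is the shift's spread that the margin measures: how near either level comes to the true value is another matter; the margin, 2.1 kcal/mol, is more than half of the median's 2.4 kcal/mol: the rule tells which way the reaction energy shifts rather than by how much. For this step the rule yields -49.1 kcal/mol plus 2.4 kcal/mol, that is -46.7 kcal/mol; at ωB97M-V/def2-TZVP the calculation gives -48.9 kcal/mol; the two values lie 2.2 kcal/mol apart, outside the margin; if the 2.4 kcal/mol is left out, the gap comes to 0.2 kcal/mol, which is less: this step fares better without the rule.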